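We begin with what the forecaster could see: the structures, the bonds that change, the level, the medium and the questions put to it. Every number of the calculation stayed hidden from it. So we write the step on the board just as it stood in front of the forecaster: `[O-:10][C@](C)(Oc1ccccc1)[NH2+:5][C@@H](C(NC1CCN(CC1)Cc1ccccc1)=O)C(=O)NO.c1cc[nH:1][c:7](c1)=[O:9]>>c1(CN2CCC(NC(=O)[C@H]([NH:5][C@@](Oc3ccccc3)([OH:10])C)C(=O)NO)CC2)ccccc1.[c:7]1([n:1]cccc1)[OH:9]`.

What happens here is a proton relay by way of 2-pyridone which converts a zwitterionic tetrahedral adduct into the neutral form.

Let us read the left side slowly. One carbon bears a methyl group, a phenoxy group, O10 and N5. O10 carries a formal negative charge, N5 carries a formal positive one, and N5 holds H5. In the pyridone, H1 sits on N1, and O9 stands on C7, the ring neighbour of N1. On the right side, the former H1 sits on O10 and the former H5 sits on O9. Two bonds form, O10-H1 and H5-O9, and two break, N5-H5 and N1-H1.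

Now we follow the forecaster's reasoning. The forecaster reasoned that opposite charges on one carbon would be very high in energy. It reasoned that O10 would pull hard on H1. It thought that N5 should be a strong acid too. The forecaster concluded that both transfers should be pulled forward. It guessed a figure for the barrier on that reasoning. The forecaster reasoned that H1 would move first, because the alkoxide should be the strongest driving force. It expected N1-H1 to be clearly stretched at the saddle point. The forecaster pictured H5 sitting mainly on N5 in the transition structure. It expected H5-O9 to be a contact tightening as N1 lost its proton.

With that on the board, we turn to the calculation and ask how high the step is.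

Structures and energies were obtained with a neural network potential named OrbMol v2.

Numbers mean gas-phase electronic energy, measured from the path's first minimum, save where noted; at the reactant end the molecules form a single complex.

For this step the computation finds a barrier that comes to 5.6 kcal/mol. The blind guess of 2.5 kcal/mol for the barrier came out 3.1 kcal/mol too low. The barrier rests on one initial conformer.

Beside it we write a reaction energy of -2.6 kcal/mol between the two end minima, with the products still together as one complex.

Next we look at the transition state itself, and we take the two protons one at a time. Where does H1 sit? The reactant has an N1-H1 separation of 1.04 Å at the reactant end, and the saddle point has N1-H1 measuring 1.34 Å at the transition state. The guess of 1.30 Å for N1-H1 was 0.04 Å too short.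

On the oxygen side of this proton, the saddle point has O10-H1 measuring 1.16 Å at the saddle, and the product has O10-H1 at 0.99 Å in the path's last minimum.

We want bond orders as well, so we fix the term. The bond orders are Wiberg values, computed with GFN2-xTB. For H1 the saddle point gives a bond order of 0.37 for N1-H1 at the transition state, beside a bond order of 0.50 for O10-H1. In the pyridone ring we also note a bond order of 1.38 for O9-C7.

What about H5, the proton on N5? Here the saddle point gives a bond order of 0.65 for N5-H5, beside a bond order of 0.23 for H5-O9. In the reactant we read N5-H5 measuring 1.05 Å at the path's reactant end, and at the transition state we read N5-H5 measuring 1.13 Å in the transition state.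

That leaves the contact to O9. The product has an H5-O9 length of 1.00 Å at the path's end, and the saddle point has H5-O9 of length 1.42 Å in the transition state. The forecast of 1.55 Å for H5-O9 lay 0.13 Å too long. The potential imitates ωB97M-V/def2-TZVPD. The energy of the saddle point was lowered by three tenths of a kcal/mol, a shift fitted to DFT on similar steps.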